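`O=C[C:7](=[CH2:5])[CH2:8][S:4][C:9]#[N:6]>>O=C[C:7]([CH2:5][N:6]=[C:9]=[S:4])=[CH2:8]`

`COC(=O)[C:7](=[CH2:5])[CH2:8][S:4][C:9]#[N:6]>>COC(=O)[C:7]([CH2:5][N:6]=[C:9]=[S:4])=[CH2:8]`

Each of the two reactions drawn here, read from left to right, is a [3,3]-sigmatropic rearrangement of an allylic cyanate or thiocyanate to an isocyanate or isothiocyanate.

The single change between the two structures is the group on C7: a formyl group in the formyl member, a methoxycarbonyl group in the methoxycarbonyl member. Everything else in the two drawings is the same. Each starting molecule is an allylic thiocyanate. C5 is a terminal methylene carbon, double-bonded to C7, and C8 is a methylene carbon singly bonded to C7. C8 carries the sulfur S4, and S4 carries the cyano carbon C9, which is triple-bonded to the nitrogen N6. That puts six atoms in a chain: N6, C9, S4, C8, C7, C5. In both members N6-C5 forms, joining the two ends of this chain, and S4-C8 breaks. C9-S4 rises to a double bond and N6-C9 drops to a double bond. C8-C7 rises to a double bond and C7-C5 drops to a single bond. The changed group sits on C7, the middle carbon of the allyl unit. C7 keeps its three neighbours, so it neither gains nor loses a bond to another atom, and it stands next to C5 and C8, the two carbons that do. Each product is an allylic isothiocyanate: C5 bears the nitrogen of the new isothiocyanate group, C8 is a methylene end of the new double bond, and the formyl or methoxycarbonyl group stays on C7.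

The geometries come from B3LYP-D3(BJ)/def2-SVP for both levels; every barrier below is an electronic energy in the gas phase; which barrier is the lower is said only for gaps over 1.0 kcal/mol; the two barriers have the same kind of zero: the reactant at its lowest located minimum. The formyl member's barrier stands at 20.1 kcal/mol and the methoxycarbonyl member's at 19.0 kcal/mol at B3LYP-D3(BJ)/def2-SVP; the methoxycarbonyl member's is the lower by 1.1 kcal/mol. The barriers at B3LYP-D3(BJ)/def2-TZVP are 21.3 kcal/mol for the formyl member and 20.0 kcal/mol for the methoxycarbonyl member; between the two lies a gap of 1.3 kcal/mol, the methoxycarbonyl member being the lower. The change from B3LYP-D3(BJ)/def2-SVP to B3LYP-D3(BJ)/def2-TZVP moves the formyl member's barrier by +1.2 kcal/mol and the methoxycarbonyl member's by +1.0 kcal/mol; with its sign, as the methoxycarbonyl member's barrier less the formyl member's, the gap reads -1.1 kcal/mol and then -1.3 kcal/mol: a move of 0.2 kcal/mol. Among 206 counted pairs that 148 reactions of the class form, barriers move by 2.0 kcal/mol in the median, gaps by 0.4 kcal/mol, each taken without its sign; in eight of ten pairs the gap moves by 0.7 kcal/mol at most; of the 141 pairs whose gap is called at B3LYP-D3(BJ)/def2-SVP, the order at B3LYP-D3(BJ)/def2-TZVP is the same in 134, the reverse in none and too close to call in 7; the count takes in this pair too. Where a further pair of the class comes in, the gap at B3LYP-D3(BJ)/def2-SVP stands for the gap at B3LYP-D3(BJ)/def2-TZVP, give or take 0.7 kcal/mol in eight cases of ten; a single barrier is another matter: its median move, 2.0 kcal/mol, is at least twice the gap's, 0.4 kcal/mol; what is counted is what the change of level does to a pair's gap, not the error of either level. Here the gap moves by 0.2 kcal/mol, which is within the allowance of 0.7 kcal/mol; the pair's order holds: the methoxycarbonyl member has the lower barrier at B3LYP-D3(BJ)/def2-SVP and at B3LYP-D3(BJ)/def2-TZVP.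

How often such an estimate holds was counted on some computed cases of the class; for further cases it may hold less often.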